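Question: how high is the barrier when `[O-][N+]#CCl` adds to `C=CC(=O)Oc1ccccc1`, and what does that number depend on?

Start with the structures as drawn. In `Cl[C:1]#[N+:7][O-:2]` the carbon C1 bears a chlorine and is joined to N7, which carries a formal positive charge; O2 on N7 carries the negative one. In `O=C(Oc1ccccc1)[CH:4]=[CH2:9]` the alkene carbon C4 bears the phenyl ester group, while C9 is an unsubstituted methylene end. C1-C9 forms and O2-C4 forms in the same step. The product `O=C(Oc1ccccc1)[C@@H]1CC(Cl)=NO1` holds a five-membered ring, with the ester group on the carbon next to the ring oxygen.

The forecaster reasoned that the ester group would make the alkene a good partner for the filled orbital of the chlorine-bearing molecule. The chlorine was expected to change the reactivity only slightly. The forecaster thought that the electronic gain and the spatial cost of the s-cis arrangement would cancel. A barrier of the usual height for this kind of ring closure was therefore expected. For the reaction energy, the forecaster argued that two pi bonds would be traded for two sigma bonds in an unstressed ring, so that much energy should be released.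

Now an energy is needed, and its convention comes with it: energies are given in electronic energy at ωB97M-V/def2-TZVP//B3LYP-D3(BJ)/def2-SVP in the gas phase, unless something else is named, and a barrier is counted from the separated molecules. For this saddle point the calculation finds a 5.2 kcal/mol barrier in electronic energy above the separated molecules at ωB97M-V/def2-TZVP//B3LYP-D3(BJ)/def2-SVP in the gas phase. On the height of the climb, the blind forecast of 12.0 kcal/mol for the barrier in electronic energy above the separated molecules at ωB97M-V/def2-TZVP//B3LYP-D3(BJ)/def2-SVP in the gas phase lies 6.8 kcal/mol over the calculated value. The product side lies at a reaction energy of -58.1 kcal/mol in electronic energy between the separate, relaxed molecules of the two sides at ωB97M-V/def2-TZVP//B3LYP-D3(BJ)/def2-SVP in the gas phase. The blind forecast of -45.0 kcal/mol for the reaction energy in electronic energy between the separate, relaxed molecules of the two sides at ωB97M-V/def2-TZVP//B3LYP-D3(BJ)/def2-SVP in the gas phase lies 13.1 kcal/mol over the calculated value.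

The same saddle point carries other numbers as well: with the saddle point and the minima on both sides kept as optimised at B3LYP-D3(BJ)/def2-SVP, the barrier in electronic energy above the separated molecules in the gas phase comes to 1.0 kcal/mol at B3LYP-D3(BJ)/def2-SVP, -0.7 kcal/mol at B3LYP-D3(BJ)/6-31G(d), 4.7 kcal/mol at M06-2X/6-31G(d) and 5.2 kcal/mol at ωB97M-V/def2-TZVP. Set against the level of the geometry, in electronic energy in the gas phase, the change from B3LYP-D3(BJ)/def2-SVP to B3LYP-D3(BJ)/6-31G(d)//B3LYP-D3(BJ)/def2-SVP lowers the barrier, counted from the separated molecules, by 1.8 kcal/mol. For the other functional, in electronic energy in the gas phase, the change from B3LYP-D3(BJ)/def2-SVP to M06-2X/6-31G(d)//B3LYP-D3(BJ)/def2-SVP raises the barrier, counted from the separated molecules, by 3.7 kcal/mol.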